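Begin with what sits at the reacting atoms, and read it off the drawing: `C=C[N:6]=[N+:4]=[N-:5].CCOC[C:7]#[CH:8]>>C=C[n:6]1[n:4][n:5][c:7](COCC)[cH:8]1`. The step drawn here, read from left to right, is a 1,3-dipolar cycloaddition of an azide to an alkyne.

On the left you have two molecules. One is vinyl azide, a chain of three nitrogen atoms, N6, N4 and N5, with the vinyl group on N6. Where are the formal charges? N4 bears a plus charge and N5, the other end of the chain, a minus charge. The other molecule is an ether that ends in an alkyne. What sits on its two alkyne carbons? C8 carries one hydrogen atom, and C7 carries the ethoxymethyl group, attached through its methylene end.

On the right you have one molecule, a triazole: a five-membered ring of three nitrogen atoms and two carbon atoms, drawn with no formal charges. Which bonds are new? Two bonds form, N6-C8 and N5-C7: each end of the azide chain takes one alkyne carbon, N6 the carbon with the hydrogen atom and N5 the carbon with the ethoxymethyl group. Which bonds are gone? The drawing has no bond that breaks outright. The triple bond C8-C7 on the left is a ring bond on the right, and N4-N5 is a ring bond there as well.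

Everything here is at B3LYP-D3(BJ)/def2-SVP in the gas phase, the geometries and harmonic frequencies too; a reaction energy here is the product side's energy less the reactant side's, taken between the separate, relaxed molecules of the two sides; in this class two molecules become one; each species counts as an ideal gas at 1 atm, 298.15 K. This step's reaction energy is -73.7 kcal/mol in electronic energy and -56.5 kcal/mol in free energy: a correction of +17.2 kcal/mol. Two molecules end as one, so free motion has turned into vibration: the entropy term alone comes to +13.8 kcal/mol; beside the entropy term stands +3.4 kcal/mol of zero-point energy and thermal enthalpy. Over 22,021 computed steps of every class in which two molecules become one (up to 28 non-hydrogen atoms), the median of the corrections is +18.1 kcal/mol and four in five fall between +16.1 kcal/mol and +19.7 kcal/mol; a step of an unknown class can go by this: add 18.1 kcal/mol to its electronic reaction energy, give or take 2.0 kcal/mol. That margin comes from the classes counted, most of them cycloadditions, and does not hold for every class: many steps that join two molecules add only about 15 kcal/mol. Set apart as this class, 427 counted steps show a median correction of +18.3 kcal/mol, with +16.9 kcal/mol to +19.8 kcal/mol for four in five; this step's own correction lies inside that range. For a further step of the class: add 18.3 kcal/mol to its electronic reaction energy to obtain the one in free energy; margin 1.5 kcal/mol, as far as that range reaches from the median; what the margin covers is the correction's spread, not the error of a reaction energy. For this step the coarser estimate is -55.6 kcal/mol, the computed value -56.5 kcal/mol: 0.9 kcal/mol away, inside the coarser rule's margin of 2.0 kcal/mol. With the class known, -73.7 kcal/mol plus 18.3 kcal/mol comes to -55.4 kcal/mol, which leaves 1.1 kcal/mol to the computed -56.5 kcal/mol, inside the class's margin of 1.5 kcal/mol; of the two the rule by the count of molecules lands nearer.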